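`CC(C)(C)[C:2]([CH:4]=[CH2:9])=[CH2:7].C[C:8]#[C:5]C#N`

A tert-butyl group sits on C2 of the diene `CC(C)(C)[C:2]([CH:4]=[CH2:9])=[CH2:7]`, and the alkyne `C[C:8]#[C:5]C#N` carries a methyl group on C8 and a cyano group on C5. C2 is an inner carbon of the diene: it is bonded to the methylene end C7 and to C4, and C4 is bonded in turn to the methylene end C9. The two ends of the diene are therefore different, with C7 right beside the substituted carbon and C9 separated from it by C4. The two alkyne carbons are different as well, each with its own group.

What has to be known next? Which atoms can join. Each end of the diene must bond to one alkyne carbon, and there are two ways of doing that. The para path is drawn as `CC(C)(C)[C:2]([CH:4]=[CH2:9])=[CH2:7].C[C:8]#[C:5]C#N>>CC(C)(C)[C:2]1=[CH:4][CH2:9][C:5](C#N)=[C:8](C)[CH2:7]1`: the new bonds are C9-C5 and C7-C8, and the product is `CC1=C(C#N)CC=C(C(C)(C)C)C1`. The meta path is drawn as `CC(C)(C)[C:2]([CH:4]=[CH2:9])=[CH2:7].C[C:8]#[C:5]C#N>>CC(C)(C)[C:2]1=[CH:4][CH2:9][C:8](C)=[C:5](C#N)[CH2:7]1`: the new bonds are C9-C8 and C7-C5, and the product is `C[C:8]1=[C:5](C#N)[CH2:7][C:2](C(C)(C)C)=[CH:4][CH2:9]1`. Each product holds a six-membered ring. In the drawn products of both paths, C4-C2 rises to a double bond, while C9-C4 and C2-C7 drop to single bonds. The triple bond between C5 and C8 stands as a double bond in the ring. The two products differ in one respect: in the para product the methyl-bearing C8 is bonded to C7, and in the meta product the cyano-bearing C5 is.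

What would tell the two paths apart? The height of each transition state above the common starting point. The forecaster reasoned that the alkyl group would push electron density toward C7. It reasoned that C7 should be the more nucleophilic end of the diene. The forecaster thought that the cyano group would pull density from C5 and leave C8 as the more electrophilic site. The forecaster argued that joining C7 to C8 and C9 to C5 would be the best match of the two ends. The forecaster expected that the para path would have the lower barrier.

Now the energies. What follows is electronic energy at ωB97M-V/def2-TZVP on geometries from B3LYP-D3(BJ)/def2-SVP in the gas phase, with each barrier counted from the separated molecules, wherever nothing else is named. The blind forecast that the para path would have the lower barrier does not hold: the barrier in electronic energy above the separated molecules at ωB97M-V/def2-TZVP//B3LYP-D3(BJ)/def2-SVP in the gas phase on the para path, 20.0 kcal/mol, and that on the meta path, 19.7 kcal/mol, are about the same.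

How wide is the gap between the two? The barrier in electronic energy above the separated molecules at ωB97M-V/def2-TZVP//B3LYP-D3(BJ)/def2-SVP in the gas phase of the meta path and that of the para path lie 0.3 kcal/mol apart, which counts as about the same. The meta path and the para path lie too close to name a winner.

What do the two saddle points look like, then? At each transition state the reacting atoms form a ring of six atoms. Are the two forming bonds of equal length on the para path? C9-C5 at the para transition state, 2.44 Å, is longer than C7-C8, 2.17 Å. And how far has each of them come? By bond order is meant the Wiberg bond order in the IAO basis, at B3LYP-D3(BJ)/def2-SVP. C9-C5 has made 22% of its change in bond order at the para transition state, and C7-C8 has made 34% of its change in bond order.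

The meta path faces the same two questions. C9-C8 at the meta transition state, 2.20 Å, is shorter than C7-C5, 2.39 Å. C9-C8 has made 32% of its change in bond order at the meta transition state, and C7-C5 has made 23% of its change in bond order.

Where do these saddle points lie along their paths? The transition state is early in both paths.

What about the far end of each path, once the ring is made? The reaction energy in electronic energy between the separate, relaxed molecules of the two sides at ωB97M-V/def2-TZVP//B3LYP-D3(BJ)/def2-SVP in the gas phase on the para path, -67.1 kcal/mol, and that on the meta path, -67.1 kcal/mol, are about the same.

One last question remains: how do the two barriers compare at the other level of theory? The barrier in electronic energy above the separated molecules at B3LYP-D3(BJ)/def2-SVP in the gas phase on the para path, 13.6 kcal/mol, and that on the meta path, 13.6 kcal/mol, are about the same.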